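The forecaster could see two drawn molecules, the product, the list of bonds that change and the word exo for the shape of the saddle point. It could see no energy, no length and no orbital. To fix the names, partner A is `[CH2-:8]/[N+:3](C)=[CH:2]/C#N`, which bears C2, N3 and C8, and partner B is `[CH2:4]=[CH:5]C(F)(F)C(F)(F)F`, which bears C4 and C5. As drawn, partner A carries a bare methylene end at C8, a methyl group on N3 and a cyano group on C2. In partner B, C4 is the unsubstituted end of the double bond and C5 bears the pentafluoroethyl group. C2-C5 forms and C8-C4 forms in the same step, and the product is a five-membered ring with one nitrogen in it.

The forecaster reasoned that the cyano group pulls electron density toward C2 and that C8 should then be the end that attacks. It thought that the fluorinated group drains the double bond and that C4 should be the end that accepts. The forecaster concluded that C8 and C4 make the best pairing, so it expected a short distance for that contact at the saddle point. The contact of the two substituted carbons, C2 and C5, was expected to stay long. On the energy side, the forecaster judged that partner A would remain a reactive species with one cyano group on it and that partner B would be a reasonable match for it. It therefore expected a climb that is easy to make yet still clearly there. The forecaster argued that two long contacts and a climb small against the heat set free should mean an early transition state.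

Now to the optimised saddle point, which is an exo structure with a single imaginary frequency of 231i cm-1. Geometry comes before energy. Between the two substituted carbons the calculation finds C2-C5 at 2.56 Å at the transition state, against C2-C5 at 1.58 Å at the product end of the path. For this contact, the blind forecast of 2.45 Å for C2-C5 at the transition state came out 0.11 Å too short, which counts as a hit. The methylene end of partner A stands opposite the free end of the double bond with C8-C4 at 2.39 Å, and the finished ring has C8-C4 at 1.55 Å at the product end of the path. The blind forecast of 2.20 Å for C8-C4 at the transition state came out 0.19 Å too short.

The motion along the imaginary mode is shared unevenly: C8-C4 makes up 74% of the stretching of the two forming bonds in the imaginary mode.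

How much bonding is there at these distances? A word on terms: by bond order is meant the Wiberg bond order in the IAO basis, by charge the IAO charge, at B3LYP-D3(BJ)/def2-SVP. The computed structure shows a C2-C5 bond order of 0.19 at the transition state and a C8-C4 bond order of 0.27. The double bond of partner B keeps a C5-C4 bond order of 1.66. In terms of progress, the two forming bonds have made 18% of their change in bond order on average. Some charge has moved as well: partner A has given up 0.13 e of charge at the transition state. On the question of where the saddle point lies along the path, the blind forecast that the transition state would be early holds: the transition state is early.

What remains is the energy. For the conventions, the level is ωB97M-V/def2-TZVP//B3LYP-D3(BJ)/def2-SVP in the gas phase and the energies are given in electronic energy with zero-point energy, unless something else is named; a barrier is counted from the separated molecules. Ring closure comes with a reaction energy of -60.4 kcal/mol in electronic energy with zero-point energy between the separate, relaxed molecules of the two sides at ωB97M-V/def2-TZVP//B3LYP-D3(BJ)/def2-SVP in the gas phase. Bending the two molecules has its price: it takes 5.4 kcal/mol of electronic energy to distort partner A into its transition-state shape at B3LYP-D3(BJ)/def2-SVP in the gas phase. It also takes 3.8 kcal/mol of electronic energy to distort partner B into its transition-state shape at B3LYP-D3(BJ)/def2-SVP in the gas phase. Against these costs stands an electronic interaction energy of -16.0 kcal/mol between the two distorted partners at the transition state at B3LYP-D3(BJ)/def2-SVP in the gas phase. The simple geometry level yields a -6.7 kcal/mol barrier in electronic energy above the separated molecules at B3LYP-D3(BJ)/def2-SVP in the gas phase. With the refined energies the saddle point comes out with a -1.0 kcal/mol barrier in electronic energy with zero-point energy above the separated molecules at ωB97M-V/def2-TZVP//B3LYP-D3(BJ)/def2-SVP in the gas phase. Concerning that height, the blind forecast of 9.5 kcal/mol for the barrier in electronic energy with zero-point energy above the separated molecules at ωB97M-V/def2-TZVP//B3LYP-D3(BJ)/def2-SVP in the gas phase came out 10.5 kcal/mol too high.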